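`C[C:8](=[O:9])[N-:1][N+:6]#[C:3]C(F)F`

A difluoromethyl group sits on C3 and a methyl group on the carbonyl carbon C8 in the reaction `C[C:8](=[O:9])[N-:1][N+:6]#[C:3]C(F)F>>C[c:8]1[o:9][c:3](C(F)F)[n:6][n:1]1`. The step drawn here, read from left to right, is a ring closure of an N-acyl nitrile imine to a 1,3,4-oxadiazole. The reactant is one open-chain molecule built around the five-atom chain O9, C8, N1, N6, C3. Its formal charges stand on two adjacent nitrogen atoms, minus on N1 and plus on N6, and N6 carries a triple bond to C3. The product is a neutral five-membered ring that holds one oxygen atom and two nitrogen atoms. C3-O9 is the new bond: it joins the two ends of the chain and closes the ring. No bond breaks in the drawing. C8-O9 drops to a single bond, and N1-C8 rises to a double bond. C3-N6, triple on the reactant side, is drawn as a double bond on the product side. Both formal charges are gone from the product. Both reaction energies are differences between the reactant and the product, each at its lowest located minimum, product side less reactant side; throughout this class one molecule becomes another; the geometries, the harmonic frequencies and the energies all come from one level, B3LYP-D3(BJ)/def2-SVP in the gas phase; free energies are for ideal gases at 298.15 K, each species at 1 atm. This step's reaction energy is -36.6 kcal/mol in electronic energy and -32.6 kcal/mol in free energy: a correction of +4.0 kcal/mol. The correction splits into +1.0 kcal/mol from zero-point energy and thermal enthalpy and +3.0 kcal/mol from the entropy term. Whatever the class, over 14,077 computed steps in which one molecule becomes another, the largest with 26 non-hydrogen atoms, 0.0 kcal/mol is the median correction, and from -1.7 kcal/mol to +2.8 kcal/mol lie four in five; a step of an unknown class can go by its electronic reaction energy alone, give or take 2.8 kcal/mol. For the 134 steps counted in this class alone the correction has a median of +3.7 kcal/mol and spans +3.3 kcal/mol to +4.4 kcal/mol in four cases of five; this step's own correction lies inside that range. With the class known, add 3.7 kcal/mol to a further step's electronic reaction energy to get the one in free energy, with a margin of 0.7 kcal/mol (how far that range reaches from its median); what the margin covers is the correction's spread, not the error of a reaction energy. This step by the coarser rule: -36.6 kcal/mol unchanged, against -32.6 kcal/mol from the calculation, a gap of 4.0 kcal/mol, outside that rule's margin of 2.8 kcal/mol. The class's rule yields -36.6 kcal/mol plus 3.7 kcal/mol, that is -32.9 kcal/mol, and leaves 0.3 kcal/mol to the computed -32.6 kcal/mol: inside the class's margin of 0.7 kcal/mol; the nearer estimate is the class's. This step's electronic reaction energy is better taken from ωB97M-V/def2-TZVP, which on the same geometries gives -47.0 kcal/mol.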